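I start with what is drawn. One partner is `Br[C:3]#[N+:6][O-:5]`. Its carbon C3 carries a bromine and is triply bonded to N6. N6 has a formal positive charge, and O5 next to it has a formal negative charge. The other partner is `O=C1C=CC(=O)N1C[CH:1]=[CH2:9]`. Here C1 and C9 make up a terminal alkene. C9 is the methylene end. C1 is bonded to a methylene group, and that methylene group hangs on the nitrogen of a five-membered imide ring. The imide ring has its own carbon-carbon double bond between two carbonyl groups. That double bond appears unchanged in the product, `O=C1C=CC(=O)N1C[C@H:1]1[O:5][N:6]=[C:3](Br)[CH2:9]1`.

Now the bookkeeping. C3-C9 forms. O5-C1 forms. C3-N6 drops to a double bond. C9-C1 drops to a single bond. The atoms C3, N6, O5, C1 and C9 close a new ring, and the bromine stays on C3. At the transition state the reacting atoms form a ring of five atoms.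

My questions are these. How many stages does the path have? Where on it does the transition state lie? How high is the barrier? How far apart are the atoms of the two new bonds at each end of the stretch?

I fix my conventions once. For bonding, the bond orders are of Wiberg's kind, in the IAO basis and the charges are IAO charges. For energies, what follows is electronic energy at B3LYP-D3(BJ)/def2-SVP in the gas phase wherever nothing else is named, with each barrier counted from the complex of the two partners.

I take the number of stages to begin with. In the calculation, the path has a single stage. There is then one saddle point to locate.

I go to the reactant end and look at the two gaps, from C3 to C9 and from O5 to C1. 4% into the stretch of the path in which the bonds change, the electronic energy at B3LYP-D3(BJ)/def2-SVP in the gas phase stands at 7.0 kcal/mol above the complex of the two partners; C3-C9 is 2.54 Å long (bond order 0.07), O5-C1 is 2.68 Å long (0.06).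

Next I want the top of the path. According to the computed path, the transition state lies at 28% of the stretch of the path in which the bonds change. In addition, judged by how far the bond changes have come, the transition state is early. The point close by is worth a look at the same two gaps. 25% into the stretch of the path in which the bonds change, the electronic energy at B3LYP-D3(BJ)/def2-SVP in the gas phase stands at 10.9 kcal/mol above the complex of the two partners; C3-C9 is 2.26 Å long (bond order 0.24), O5-C1 is 2.50 Å long (0.16).

How high is the top itself? The saddle point gives a barrier of 11.0 kcal/mol in electronic energy above the complex of the two partners at B3LYP-D3(BJ)/def2-SVP in the gas phase. A single-point energy on the same geometry yields a barrier of 14.7 kcal/mol in electronic energy above the complex of the two partners at ωB97M-V/def2-TZVP//B3LYP-D3(BJ)/def2-SVP in the gas phase.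

Then I ask where each new bond reaches its midpoint. For the carbon-carbon bond, C3-C9 is half changed at 42% of the stretch of the path in which the bonds change. For the carbon-oxygen bond, O5-C1 is half changed at 55% of that stretch.

What remains is the product end. I look once again at both new bonds and at the energy. 98% into the stretch of the path in which the bonds change, the electronic energy at B3LYP-D3(BJ)/def2-SVP in the gas phase stands at 33.6 kcal/mol below the complex of the two partners; C3-C9 is 1.53 Å long (bond order 0.98), O5-C1 is 1.67 Å long (0.82).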